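`C[C:8]1=[C:3](c2cccc(F)c2)[CH2:4][C:9](=[O:1])[CH2:5]1`

Let us begin with what the drawing gives us, before anyone reaches for a number. We have a ring of five atoms. One ring atom, C3, carries a phenyl ring with a fluorine meta to the point of attachment, and its neighbour C8 carries a methyl group. C3 and C8 share the ring double bond. On the far side of the ring sits the carbonyl carbon C9, with O1 doubly bonded to it. The atoms next to C9 on either side are methylene carbons: C4 stands between C9 and C3, and C5 stands between C9 and C8. Both flanks of the carbonyl begin with a methylene carbon, and they differ at the next atom out, with the aryl group on one flank and the methyl group on the other.

Written with labels, the step on the board is `C[C:8]1=[C:3](c2cccc(F)c2)[CH2:4][C:9](=[O:1])[CH2:5]1>>C[C:8]([C:3](c1cccc(F)c1)=[CH2:4])=[CH2:5].[C-:9]#[O+:1]`. The step drawn here, read from left to right, is a cheletropic loss of carbon monoxide from a cyclic ketone to a diene.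

Let us read the changes off that drawing. C4-C9 breaks and C5-C9 breaks, so C9 leaves the ring with O1 as carbon monoxide. On the organic fragment, C4-C3 rises to a double bond, C8-C5 rises to a double bond and C3-C8 drops to a single bond, while in the departing carbon monoxide C9-O1 rises to a triple bond. What is left is a chain of four carbons, C4, C3, C8 and C5, with the aryl group and the methyl group on its two inner atoms. The questions on the board are how high the climb is, where along the path the saddle lies, and how the two ring bonds to C9 share the work.

Before any number, here is what one would expect from the structures. The forecaster reasoned that two carbon-carbon sigma bonds would have to be nearly broken before the new pi bonds were established, so the barrier was expected to be high. The forecaster argued that products lying uphill of the reactant would push the transition state toward the product side, so a late transition state was expected. The forecaster pictured radical character growing at C4 and C5. The forecaster reasoned, mistakenly, that the centre at C4 would be conjugated through C3 into the aryl ring, while the centre at C5 would get only weak help from the methyl group on C8; in fact an allylic radical at C4 spreads to C8, and it is one at C5 that reaches C3 and the aryl ring. On the forecaster's mistaken premise, the C4 side would be the better stabilised and should run ahead, so C4-C9 should lengthen earlier than C5-C9. The forecaster expected a single saddle in one continuous motion, since the second bond would already be weakened once the first had stretched.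

Now we walk the path from the reactant end. For this walk, energies are given in electronic energy at B3LYP-D3(BJ)/def2-SVP in the gas phase, unless something else is named, and a barrier is counted from the minimum at the reactant end of the path. For the bonds, bond orders are Wiberg bond orders in the IAO basis and charges are IAO charges. Our eyes stay on the two ring bonds to C9. At 2% of the stretch of the path in which the bonds change the electronic energy at B3LYP-D3(BJ)/def2-SVP in the gas phase is 19.9 kcal/mol above the minimum at the reactant end of the path, with C4-C9 at 1.57 Å (bond order 0.92), C5-C9 at 1.61 Å (0.90).

Next we ask where the highest point of the path lies. The transition state lies at 52% of the stretch of the path in which the bonds change. And how high is that point? In the calculation the climb comes out as a barrier of 56.1 kcal/mol in electronic energy above the minimum at the reactant end of the path at B3LYP-D3(BJ)/def2-SVP in the gas phase. Beside it stands a barrier of 57.7 kcal/mol in electronic energy above the minimum at the reactant end of the path at ωB97M-V/def2-TZVP//B3LYP-D3(BJ)/def2-SVP in the gas phase. The blind forecast of 48.0 kcal/mol for the barrier in electronic energy above the minimum at the reactant end of the path at B3LYP-D3(BJ)/def2-SVP in the gas phase lies 8.1 kcal/mol under the calculated value. As for the place of the saddle, the blind forecast that the transition state would be late does not hold: judged by how far the bond changes have come, the transition state is central. Turning to the shape of the whole path, the forecast that the path would run in one stage holds: the path runs in one stage.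

Now the sequence at the carbonyl carbon. Do the two ring bonds go together, or one after the other? C4-C9 is half changed at 49% of the stretch of the path in which the bonds change, and C5-C9 is half changed at 45% of that stretch. At the transition state, C5-C9 and C4-C9 are about equally far along. The blind forecast that C4-C9 would change before C5-C9 along the path stays open: the calculation does not settle it.

Beyond the saddle we look once more at the same two bonds and at the energy. At 75% of the stretch of the path in which the bonds change the electronic energy at B3LYP-D3(BJ)/def2-SVP in the gas phase is 49.1 kcal/mol above the minimum at the reactant end of the path, with C4-C9 at 2.35 Å (bond order 0.16), C5-C9 at 2.41 Å (0.15). At 75% of that stretch the path is not yet at its end: the energy there lies 18.5 kcal/mol above the minimum at the product end of the path. The calculation gives a reaction energy of 30.6 kcal/mol in electronic energy between the minima at the two ends of the path at B3LYP-D3(BJ)/def2-SVP in the gas phase. With the geometries unchanged, a better level, ωB97M-V/def2-TZVP, gives this step a reaction energy of +25.5 kcal/mol.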